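`C1[C@@H]2C[C@H:9]([C:5]#[N:4])N12`

Two bonds are at stake: C5-C9 breaks and N4-C9 forms. Everything else in `C1[C@@H]2C[C@H:9]([C:5]#[N:4])N12` stays joined as it is drawn. The cyano group hangs on C9 through its carbon, C5; in `C1[C@@H]2C[C@H:9]([N+:4]#[C-:5])N12` the same two atoms hang on C9 through the nitrogen, N4, which now carries a formal positive charge while C5 carries a formal negative one. The bicyclic amine skeleton is drawn identically on both sides. At the saddle point the reacting atoms C9, C5 and N4 form a ring of three atoms.

What has to be known before any height is quoted? A barrier is a number at some level, counted from some zero. The convention comes next: what follows is electronic energy at B3LYP-D3(BJ)/def2-SVP in the gas phase wherever nothing else is named, with each barrier counted from the minimum at the reactant end of the path. The saddle point and the minima on either side were optimised at that level, and every other level is a single point on those structures.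

How high is the climb at the geometry's own level? The calculation gives a 61.1 kcal/mol barrier in electronic energy above the minimum at the reactant end of the path at B3LYP-D3(BJ)/def2-SVP in the gas phase. And where does the isocyanide end of the path lie? The calculation gives a reaction energy of 17.2 kcal/mol in electronic energy between the minima at the two ends of the path at B3LYP-D3(BJ)/def2-SVP in the gas phase.

Which level comes next by name? For the height the calculation gives a 61.6 kcal/mol barrier in electronic energy above the minimum at the reactant end of the path at B3LYP/def2-SVP//B3LYP-D3(BJ)/def2-SVP in the gas phase. As for the difference, at B3LYP-D3(BJ)/def2-SVP, in electronic energy, the D3(BJ) dispersion term moves the barrier, counted from the minimum at the reactant end of the path, by 0.4 kcal/mol, which counts as about the same. For the two ends of the path the calculation then gives a reaction energy of 17.4 kcal/mol in electronic energy between the minima at the two ends of the path at B3LYP/def2-SVP//B3LYP-D3(BJ)/def2-SVP in the gas phase.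

What does the same set of structures yield at the next level by name? The calculation gives a 56.9 kcal/mol barrier in electronic energy above the minimum at the reactant end of the path at M06-2X/def2-TZVP//B3LYP-D3(BJ)/def2-SVP in the gas phase. Set against the geometry's own level, going from B3LYP-D3(BJ)/def2-SVP to M06-2X/def2-TZVP//B3LYP-D3(BJ)/def2-SVP, in electronic energy in the gas phase, lowers the barrier, counted from the minimum at the reactant end of the path, by 4.2 kcal/mol. Does the energy between the two minima move along with it? Here the calculation gives a reaction energy of 17.1 kcal/mol in electronic energy between the minima at the two ends of the path at M06-2X/def2-TZVP//B3LYP-D3(BJ)/def2-SVP in the gas phase.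

One level remains to be asked the same two questions. For the height the calculation gives a 56.2 kcal/mol barrier in electronic energy above the minimum at the reactant end of the path at ωB97M-V/def2-TZVP//B3LYP-D3(BJ)/def2-SVP in the gas phase. For the two minima it gives a reaction energy of 17.4 kcal/mol in electronic energy between the minima at the two ends of the path at ωB97M-V/def2-TZVP//B3LYP-D3(BJ)/def2-SVP in the gas phase. As for the distance from the starting number, going from B3LYP-D3(BJ)/def2-SVP to ωB97M-V/def2-TZVP//B3LYP-D3(BJ)/def2-SVP, in electronic energy in the gas phase, lowers the barrier, counted from the minimum at the reactant end of the path, by 4.9 kcal/mol.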